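Look with me at the step as drawn, and start with the groups on its reacting atoms: `O=[C:8]=[C:7](Cl)Cl.CC(C)C[C:1]#[C:4]C(F)(F)F>>CC(C)C[C:1]1=[C:4](C(F)(F)F)[C:8](=O)[C:7]1(Cl)Cl`. As drawn, from left to right, this step is a [2+2] cycloaddition of a ketene with an alkyne to a cyclobutenone. What do you have on the left? One molecule is the ketene, a chain of oxygen, C8 and C7, with a double bond from the oxygen to C8 and another from C8 to C7. C7 carries two chlorine atoms. The other molecule is the alkyne, with a triple bond between C1 and C4. What hangs on its two ends? C1 bears an isobutyl group, attached through its methylene carbon, and C4 bears a trifluoromethyl group. And on the right? The product is one molecule, the cyclobutenone, with a ring of four carbon atoms. Going round that ring, you meet C1, C4, C8 and C7. C8 is the carbonyl carbon of the ring, and C7, its neighbour, is the carbon with the two chlorine atoms. Which atoms have found new partners? C7 is now bonded to C1, and C8 is now bonded to C4, which makes C7-C1 and C8-C4 the two new bonds. What is gone? No pair of bonded atoms is cut apart. C7-C8 drops to a single bond, and C4-C1, a triple bond on the left, is the double bond of the ring on the right. Each reaction energy is taken between the separate, relaxed molecules of the two sides; both levels are run on one set of geometries, from B3LYP-D3(BJ)/def2-SVP; all energies are electronic energies in the gas phase. At B3LYP-D3(BJ)/def2-SVP this step's reaction energy is -61.9 kcal/mol; at B3LYP-D3(BJ)/def2-TZVP it is -52.7 kcal/mol; that is a shift of +9.2 kcal/mol. Within the class, over 108 counted steps, shifts run from +6.0 kcal/mol to +9.0 kcal/mol in eight cases of ten, with a median of +7.3 kcal/mol; this step is among those counted and lies over that span. For a further step of this class, the reaction energy at B3LYP-D3(BJ)/def2-TZVP is estimated as the one at B3LYP-D3(BJ)/def2-SVP plus 7.3 kcal/mol, usually to within 1.7 kcal/mol (how far that span reaches from its median); the margin is on the shift between the two levels alone, not on how accurate either level is. Worked on this step, -61.9 kcal/mol plus 7.3 kcal/mol makes -54.6 kcal/mol, where B3LYP-D3(BJ)/def2-TZVP gives -52.7 kcal/mol; the two values lie 1.9 kcal/mol apart, outside the margin; taken over unchanged, the value at B3LYP-D3(BJ)/def2-SVP would lie 9.2 kcal/mol from the one at B3LYP-D3(BJ)/def2-TZVP.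

How often such an estimate holds was counted on some computed cases of the class; for further cases it may hold less often.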